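I start with what is drawn. The diene is `[CH2:1]=[CH:2][C:6](=[CH2:4])C#N`. Its reacting ends are C1 and C4, both methylene carbons. C6 carries a cyano group and sits next to C4. C2 carries only hydrogen and sits next to C1. The other partner is `CO/[CH:7]=[CH:3]/C#N`. C7 bears a methoxy group, C3 bears a cyano group, and the two groups stand trans across C3-C7.

Now the bonds. C1-C3 forms. C4-C7 forms. C1-C2, C6-C4 and C3-C7 each drop to a single bond. C2-C6 rises to a double bond. The product is `CO[C@H]1CC(C#N)=CC[C@@H]1C#N`, a cyclohexene. The reacting atoms form a ring of six at the transition state, and the approach is endo.

How high is the climb? The forecaster reasoned that the cyano group makes the diene electron-poor. It reasoned that the alkene is pushed by its methoxy group and pulled by its cyano group. The forecaster concluded that such a pair is poorly matched in either electronic sense, so the barrier should lie above that of a well-matched pair. For the reaction energy, the forecaster argued that two pi bonds become two sigma bonds in an unstrained ring. It thought that the cyano group keeps its conjugation with the new double bond, so a strong release of energy was expected.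

I need a convention now: energies are given in electronic energy at ωB97M-V/def2-TZVP//B3LYP-D3(BJ)/def2-SVP in the gas phase, unless something else is named, and a barrier is counted from the separated molecules. The saddle point stands at a barrier in electronic energy above the separated molecules at ωB97M-V/def2-TZVP//B3LYP-D3(BJ)/def2-SVP in the gas phase that comes to 25.1 kcal/mol. On that height, the blind forecast of 21.0 kcal/mol for the barrier in electronic energy above the separated molecules at ωB97M-V/def2-TZVP//B3LYP-D3(BJ)/def2-SVP in the gas phase lies 4.1 kcal/mol under the calculated value. The way to the product comes with a reaction energy in electronic energy between the separate, relaxed molecules of the two sides at ωB97M-V/def2-TZVP//B3LYP-D3(BJ)/def2-SVP in the gas phase that comes to -42.4 kcal/mol. The blind forecast of -36.0 kcal/mol for the reaction energy in electronic energy between the separate, relaxed molecules of the two sides at ωB97M-V/def2-TZVP//B3LYP-D3(BJ)/def2-SVP in the gas phase lies 6.4 kcal/mol over the calculated value.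

That was one kind of barrier. I go on through the others. Zero-point energy is the vibrational energy that a molecule keeps even in its lowest state. With that term, going from electronic energy to electronic energy with zero-point energy at B3LYP-D3(BJ)/def2-SVP in the gas phase moves the barrier, counted from the separated molecules, by 1.0 kcal/mol, which counts as about the same. Next comes enthalpy: going from electronic energy to enthalpy at B3LYP-D3(BJ)/def2-SVP in the gas phase moves the barrier, counted from the separated molecules, by 0.4 kcal/mol, which counts as about the same. Then free energy, where going from electronic energy to free energy (harmonic, 1 atm) at B3LYP-D3(BJ)/def2-SVP in the gas phase raises the barrier, counted from the separated molecules, by 13.7 kcal/mol. I commit to that value as a barrier in free energy (harmonic, 1 atm) above the separated molecules at ωB97M-V/def2-TZVP//B3LYP-D3(BJ)/def2-SVP in the gas phase that comes to 38.8 kcal/mol. With the low modes treated differently, the same saddle point has a barrier in free energy (low modes after Grimme, 1 atm) above the separated molecules at ωB97M-V/def2-TZVP//B3LYP-D3(BJ)/def2-SVP in the gas phase that comes to 39.5 kcal/mol. The standard state remains, and there I arrive at a barrier in free energy (harmonic, 1 M) above the separated molecules at ωB97M-V/def2-TZVP//B3LYP-D3(BJ)/def2-SVP in the gas phase that comes to 36.9 kcal/mol.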